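Question: in the chain of two computed steps that begins with `C=C(N)NNC(C)C`, what changes in each step, what does each saddle point look like, and how high is each barrier?

Answer. The first structure, written with labels as `C[CH:2](C)[NH:9][NH:4][C:5](N)=[CH2:6]`, is acyclic as drawn. At its middle two nitrogens, N9 and N4, are joined by a single bond, and each of them carries one hydrogen. N9 bears an isopropyl group, whose central carbon C2 holds two methyl groups and the hydrogen H2. N4 is bonded to C5. C5 carries an amino group and has a double bond to the terminal methylene carbon C6.

Labels run through the whole chain; which of several like atoms carries a label into the next step is our convention and no finding. From the first structure to the last, by the labels: C6-H2, C5-N9 and N4-C2 are there at the end and were not at the start; H2-C2 and N4-N9 were there at the start and are not at the end.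

Which of these changes belongs to which step? How far has each bond come at its saddle point? How high is each barrier, and where does the chain stand at its close?

Take the first step. In step 1 C6-H2 forms and H2-C2 and N4-N9 break. Counted round, C6, H2, C2, N9, N4 and C5 are the ring of six reacting atoms at the saddle point. The product side is two molecules, `C[C:2](C)=[NH:9]` and `[H]/[N:4]=[C:5](/[CH3:6])N`, and every atom of the reactant is found in one of them. In the molecule that holds C2, the two methyl groups remain, H2 is absent, and C2-N9 rises to a double bond. In the molecule that holds C5, C6 is a methyl carbon that bears the former H2, C6-C5 drops to a single bond, C5-N4 rises to a double bond, and the amino group stays on C5. Each of the two nitrogens N9 and N4 has one hydrogen, as drawn.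

At B3LYP-D3/TZVP in the gas phase, all energies are electronic energies, without zero-point or thermal corrections; a barrier counts from the side before its step, each molecule optimised on its own. A trained classifier tied each saddle point to its reaction in the RGD1 data set, which reports no path followed from any of them at a DFT level; the energies, at B3LYP-D3/TZVP, are the set's own; bond orders and charges are ours, at B3LYP-D3(BJ)/def2-SVP on its geometries.

How high is the barrier of this step? The calculation finds a barrier of 36.6 kcal/mol for step 1. Between its two sides stands a reaction energy of -21.5 kcal/mol for step 1. For the way back that gives a reverse barrier of 58.1 kcal/mol for step 1.

How far apart are the reacting atoms in the picture at the top? The optimised structure has C6-H2 at 1.64 Å and H2-C2 at 1.22 Å and N4-N9 at 2.02 Å at the saddle point of step 1. A word on the measures used from here on: the bond orders are of Wiberg's kind, in the IAO basis and the charges are IAO charges, at B3LYP-D3(BJ)/def2-SVP on the data set's geometries. The bonds that are made or broken show a C6-H2 bond order of 0.27 at the saddle point of step 1, an H2-C2 bond order of 0.63 and an N4-N9 bond order of 0.49. The bonds that change only their order show a C2-N9 bond order of 1.27, a C5-N4 bond order of 1.41 and a C6-C5 bond order of 1.37.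

Now the second step, whose reactant side is the pair of molecules just described. In step 2 C5-N9 and N4-C2 form. In the reactants C2 and N9 share a double bond in one molecule, and C5 and N4 share a double bond in the other. Each new bond joins the nitrogen of one double bond to the carbon of the other. C5, N9, C2 and N4 are the ring of four reacting atoms at the saddle point. The product side is one molecule, `CC1(C)NC(C)(N)N1`, with labels `C[C:2]1(C)[NH:4][C:5](N)([CH3:6])[NH:9]1`. Its ring has four members, two carbons and two nitrogens in alternation. C2 carries its two methyl groups, C5 carries the amino group and the methyl carbon C6, and each ring nitrogen has one hydrogen. C5-N4 drops to a single bond, and C2-N9 drops to a single bond.

How high is this barrier? The climb comes out as a barrier of 49.7 kcal/mol for step 2. Between the two sides stands a reaction energy of 8.8 kcal/mol for step 2. The way back has a reverse barrier of 40.9 kcal/mol for step 2.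

Which of the two new bonds has come further at the saddle point? The geometry there shows C5-N9 at 2.30 Å and N4-C2 at 1.72 Å at the saddle point of step 2. The new bonds have a C5-N9 bond order of 0.20 and an N4-C2 bond order of 0.63. The two bonds that change only their order have a C5-N4 bond order of 1.27 and a C2-N9 bond order of 1.22.

The last side is reached, and the energies of the chain as a whole can be set out.

No number here says that a molecule would take this road. Each step stands in the data set as an entry of its own, and we have laid them end to end: one entry's product side is the next entry's reactant side, and its energies in the two entries agree within 0.05 kcal/mol.

One group of statements concerns the barriers and the place where this road stops. Judged by electronic energy, step 2 is the slowest step of this chain: its barrier, 49.7 kcal/mol, is the largest, and it is also the largest rise to any later saddle point. The slowest step of this chain is not its highest point: step 2 has the largest barrier, and the highest point is the saddle point of step 1. This chain ends 12.7 kcal/mol below the starting molecule.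

The other group concerns the heights of the two saddle points on one common scale. The saddle point of step 1, 36.6 kcal/mol above the starting molecule, is the highest point of this chain. For the other saddle point, step 2's barrier, 49.7 kcal/mol, is counted from the products of step 1, which lie 21.5 kcal/mol below the starting molecule: so the saddle point of step 2 lies 28.2 kcal/mol above the starting molecule.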